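`C=[C:2]1[C-:9](C)[C@@H:1](C)[NH2+:5]1`

Let us start with the ring, colleagues. Four atoms make it up: N5, C1, C9 and C2, joined in that sequence and closed again from C2 to N5. We draw the reactant with its labels as `C=[C:2]1[C-:9](C)[C@@H:1](C)[NH2+:5]1`. N5 carries two hydrogens and a formal positive charge. C9 carries a methyl group and a formal negative charge. C1 carries a methyl group and one hydrogen. C2 carries the methylene group that stands outside the ring.

Now the product, `C=[C:2](/[C:9](C)=[CH:1]\C)[NH2:5]`. The ring is gone. N5 is a neutral amino group, still attached to C2. The formal charges have both disappeared from the drawing. C1 and C9 are now the two ends of a double bond, and the methylene group on C2 is where it was.

We read the changes off the two drawings. N5-C1 breaks. C9-C1 rises to a double bond. Those two changes are plain from the lines on the board, and all the reacting atoms belong to the same ring of four.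

What do we want to know? How high is the climb out of this ring? Where along the path does the top lie? How long is N5-C1 there, and how much bonding is left in it? And does the whole rearrangement of bonds run through as one event, or is there a pause along the way?

We need two conventions to go on. For the energies, barriers are counted from the minimum at the reactant end of the path; unless something else is named they are given in electronic energy, in the gas phase, at B3LYP-D3(BJ)/def2-SVP. For the bonding, by bond order is meant the Wiberg bond order in the IAO basis, by charge the IAO charge.

We take the last question at once, as it tells us how to read everything else: along the path the bonds change in one stage.

Now we walk along the path from the reactant end, and the thing to watch is the contact between nitrogen and its ring carbon. We stop at a place on the ascent and look at the ring there: at 24% of the stretch of the path in which the bonds change the electronic energy at B3LYP-D3(BJ)/def2-SVP in the gas phase is 9.1 kcal/mol above the minimum at the reactant end of the path, with N5-C1 at 1.81 Å (bond order 0.64).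

Where is the top from here? The calculation places it for us: the transition state comes at 26% of the stretch of the path in which the bonds change. As for its character, judged by how far the bond changes have come, the transition state is early.

How high is that top? For the opening of the ring the calculation gives a 9.2 kcal/mol barrier in electronic energy above the minimum at the reactant end of the path at B3LYP-D3(BJ)/def2-SVP in the gas phase. On the same geometries, the second method gives an 11.0 kcal/mol barrier in electronic energy above the minimum at the reactant end of the path at ωB97M-V/def2-TZVP//B3LYP-D3(BJ)/def2-SVP in the gas phase.

We also ask at which place the breaking bond passes its midpoint, and the answer of the calculation is that N5-C1 reaches half of its change at 39% of the stretch of the path in which the bonds change.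

Now we go over the top and on toward the open chain. What is left between nitrogen and carbon on the far side, and where does the energy stand against our starting minimum? We look at the same pair of atoms once again, at a place on the product side of the path, where the calculation finds that at 71% of the stretch of the path in which the bonds change the electronic energy at B3LYP-D3(BJ)/def2-SVP in the gas phase is -8.8 kcal/mol above the minimum at the reactant end of the path, with N5-C1 at 2.17 Å (bond order 0.15).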